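In `CO/[CH:4]=[CH:3]/C=O` the carbon C4 carries a methoxy group and the carbon C3 carries an aldehyde group, with the double bond C3-C4 between them. In `Clc1ccccc1[N:6]=[N+:7]=[N-:1]` the nitrogen N6 carries a phenyl ring, with a chlorine on the ring carbon next to the one bonded to N6, and N1 is the free end of the nitrogen chain. The whole step is drawn as `Clc1ccccc1[N:6]=[N+:7]=[N-:1].CO/[CH:4]=[CH:3]/C=O>>CO[C@@H:4]1[N:1]=[N:7][N:6](c2ccccc2Cl)[C@H:3]1C=O`. N6-C3 forms and N1-C4 forms, so two new bonds close a ring of five atoms: C3, C4, N1, N7 and N6. C3-C4 drops to a single bond and N6-N7 drops to a single bond.

The step drawn here, read from left to right, is a 1,3-dipolar cycloaddition of an azide to an alkene.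

The forecaster reasoned that the methoxy group on C4 pushed electron density into the double bond and that the aldehyde on C3 pulled it out. The forecaster mistook N1 for the more nucleophilic end of the azide and N6 for the more electrophilic end; in an azide the substituted nitrogen, here N6, is the more nucleophilic end and the free end is the more electrophilic one. On that mistaken premise, it expected N1 to reach for C4 and N6 to reach for C3. The forecaster thought that this pairing should lower the barrier relative to a plain alkene. The forecaster reasoned that two pi bonds were traded for two new sigma bonds. It expected a release of energy on ring closure with the lost conjugation of the alkene tempering it slightly.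

Unless something else is named, barriers are counted from the separated molecules and given in electronic energy, in the gas phase, at ωB97M-V/def2-TZVP//B3LYP-D3(BJ)/def2-SVP. The calculation puts this step at a barrier of 22.8 kcal/mol above the separated molecules, in electronic energy at ωB97M-V/def2-TZVP//B3LYP-D3(BJ)/def2-SVP in the gas phase. On the height of this climb, the blind forecast of 15.0 kcal/mol for the barrier in electronic energy above the separated molecules at ωB97M-V/def2-TZVP//B3LYP-D3(BJ)/def2-SVP in the gas phase proved 7.8 kcal/mol too low.

Next on the ladder comes a barrier of 23.1 kcal/mol above the separated molecules, in electronic energy with zero-point energy at ωB97M-V/def2-TZVP//B3LYP-D3(BJ)/def2-SVP in the gas phase. Then stands a barrier of 22.8 kcal/mol above the separated molecules, in enthalpy at ωB97M-V/def2-TZVP//B3LYP-D3(BJ)/def2-SVP in the gas phase.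

The plain harmonic treatment comes to a barrier of 36.1 kcal/mol above the separated molecules, in free energy (harmonic, 1 atm) at ωB97M-V/def2-TZVP//B3LYP-D3(BJ)/def2-SVP in the gas phase. A switch of standard state gives a barrier of 34.2 kcal/mol above the separated molecules, in free energy (harmonic, 1 M) at ωB97M-V/def2-TZVP//B3LYP-D3(BJ)/def2-SVP in the gas phase. Treating the low modes separately gives a barrier of 37.0 kcal/mol above the separated molecules, in free energy (low modes after Grimme, 1 atm) at ωB97M-V/def2-TZVP//B3LYP-D3(BJ)/def2-SVP in the gas phase. With both changes in place, the step stands at a barrier of 35.1 kcal/mol above the separated molecules, in free energy (low modes after Grimme, 1 M) at ωB97M-V/def2-TZVP//B3LYP-D3(BJ)/def2-SVP in the gas phase.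

Now keep the geometries and change the method. On the geometries optimised at B3LYP-D3(BJ)/def2-SVP, the saddle point's and those of the minima on both sides, the barrier in electronic energy above the separated molecules in the gas phase comes to 17.8 kcal/mol at B3LYP-D3(BJ)/def2-SVP, 23.1 kcal/mol at B3LYP/6-31G(d), 22.2 kcal/mol at M06-2X/6-311+G(d,p), 25.6 kcal/mol at ωB97X-D/def2-TZVP and 22.8 kcal/mol at ωB97M-V/def2-TZVP. Taking these in turn, set against B3LYP-D3(BJ)/def2-SVP, B3LYP/6-31G(d)//B3LYP-D3(BJ)/def2-SVP raises the barrier, counted from the separated molecules, by 5.3 kcal/mol; both barriers are in electronic energy in the gas phase. Likewise, set against B3LYP-D3(BJ)/def2-SVP, M06-2X/6-311+G(d,p)//B3LYP-D3(BJ)/def2-SVP raises the barrier, counted from the separated molecules, by 4.4 kcal/mol; both barriers are in electronic energy in the gas phase. Finally, set against B3LYP-D3(BJ)/def2-SVP, ωB97X-D/def2-TZVP//B3LYP-D3(BJ)/def2-SVP raises the barrier, counted from the separated molecules, by 7.8 kcal/mol; both barriers are in electronic energy in the gas phase.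

Solvent comes last. For toluene, at B3LYP-D3(BJ)/def2-SVP, in electronic energy, a conductor-like polarizable continuum model of toluene in place of the gas phase raises the barrier, counted from the separated molecules, by 1.3 kcal/mol; at B3LYP-D3(BJ)/def2-SVP, in electronic energy, the SMD (solvation model based on density) continuum model of toluene in place of the gas phase moves the barrier, counted from the separated molecules, by 0.0 kcal/mol: the two values count as about the same. For acetonitrile, at B3LYP-D3(BJ)/def2-SVP, in electronic energy, a conductor-like polarizable continuum model of acetonitrile in place of the gas phase raises the barrier, counted from the separated molecules, by 2.4 kcal/mol; at B3LYP-D3(BJ)/def2-SVP, in electronic energy, the SMD (solvation model based on density) continuum model of acetonitrile in place of the gas phase moves the barrier, counted from the separated molecules, by 0.6 kcal/mol: the two values count as about the same.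

Now to where the step leads. The path has a -17.3 kcal/mol reaction energy between the minima at the two ends of the path, in electronic energy at ωB97M-V/def2-TZVP//B3LYP-D3(BJ)/def2-SVP in the gas phase. It also has a -8.6 kcal/mol reaction energy between the minima at the two ends of the path, in electronic energy at B3LYP-D3(BJ)/def2-SVP in the gas phase. The free molecules show a -22.4 kcal/mol reaction energy between the separate, relaxed molecules of the two sides, in electronic energy at ωB97M-V/def2-TZVP//B3LYP-D3(BJ)/def2-SVP in the gas phase. The blind forecast of -29.0 kcal/mol for the reaction energy in electronic energy between the separate, relaxed molecules of the two sides at ωB97M-V/def2-TZVP//B3LYP-D3(BJ)/def2-SVP in the gas phase proved 6.6 kcal/mol too low.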